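A: How far can the median barrier of a class stand in for the barrier of one of its members? I want to try that on a small rearrangement.

B: Then begin with the drawings.

A: The reactant is `[H]/N=[CH:2]/[N+:1]([NH-:8])=[CH2:3]`. N1 carries a formal positive charge and holds three neighbours: the imine carbon C2, the methylene carbon C3 through a double bond, and N8, which bears one hydrogen and the formal negative charge. The product is `[H]/N=[CH:2]/[NH:8][N:1]=[CH2:3]`, a neutral chain.

B: Which bonds must change to get from one drawing to the other?

A: N8-C2 forms and C2-N1 breaks. C2 moves from N1 to the neighbouring N8, while the nitrogen-nitrogen bond stays in both drawings. The formal charges on N1 and N8 are gone in the product.

B: And C3-N1?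

A: It is drawn double on both sides, so the drawings are silent about it.

B: Before you give an energy, say what kind it is.

A: The convention first: unless something else is named, an energy here is an electronic energy at ωB97M-V/def2-TZVP on geometries from B3LYP-D3(BJ)/def2-SVP in the gas phase, and a barrier is counted from the minimum at the reactant end of the path.

B: How high is the climb for this shift of C2?

A: For this reaction the calculation finds a barrier of 38.3 kcal/mol in electronic energy above the minimum at the reactant end of the path at ωB97M-V/def2-TZVP//B3LYP-D3(BJ)/def2-SVP in the gas phase.

B: Where does the path end?

A: The two ends are separated by a reaction energy of -34.4 kcal/mol in electronic energy between the minima at the two ends of the path at ωB97M-V/def2-TZVP//B3LYP-D3(BJ)/def2-SVP in the gas phase. As for the place of the saddle point, the transition state is early.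

B: Now the class. What makes it one, and over what are its numbers counted?

A: I take the two questions in turn.

The members of the class share this much: N8-C2 forms, C2-N1 breaks, and C3-N1 changes its bond order, from one reactant molecule, in the RGD1 data set, computed anew at B3LYP-D3(BJ)/def2-SVP. Nothing else is shared by rule.

The numbers of the class are counted over 38 of the reactions of this class from the RGD1 data set that we have computed anew, each with a path of our own that joins its two ends.

B: Where does its middle lie?

A: The anchor is a median barrier of the class of 57.8 kcal/mol in electronic energy above the minimum at the reactant end of the path. Toward the bottom of the spread stands a 10th-percentile barrier of the class of 24.8 kcal/mol. The ends of the paths give a median reaction energy of the class of 20.4 kcal/mol in electronic energy.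

B: What does the card say for our case when our case is left out of the count?

A: Here the class card's estimate of 58.4 kcal/mol for the barrier in electronic energy above the minimum at the reactant end of the path at ωB97M-V/def2-TZVP//B3LYP-D3(BJ)/def2-SVP in the gas phase, made without this reaction, came out 20.1 kcal/mol too high.

B: How well does the card do over its own reactions?

A: The count yields a mean absolute error of 16.0 kcal/mol for the card's own estimate of the barrier in electronic energy (the median of the other members), each member left out in turn.

B: Then the lengths. How wide is the spread at the saddle points?

A: For the breaking bond the card has a 10th-percentile C2-N1 length of 1.58 Å at the transition states of the class and a 90th-percentile C2-N1 length of 2.02 Å. For the forming bond it has a 90th-percentile N8-C2 length of 2.02 Å.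

B: And the card's figures for our two bonds?

A: For the forming bond, the class card's estimate of 1.72 Å for N8-C2 at the transition state, made without this reaction, came out 0.03 Å too short. For the breaking bond, the class card's estimate of 1.75 Å for C2-N1 at the transition state, made without this reaction, came out 0.19 Å too long.

B: What does the optimised saddle point itself have?

A: In that structure C2-N1 at the transition state, 1.56 Å, is shorter than N8-C2, 1.75 Å.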